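At the reactant end of the path nothing has reacted yet: there is one open chain and no ring. The reaction as drawn is `CO/[CH:7]=[CH:6]/CCC/[CH:4]=[C:9](\C(F)(F)F)[CH:8]=[CH2:5]>>CO[C@H:7]1[CH2:5][CH:8]=[C:9](C(F)(F)F)[C@H:4]2CCC[C@@H:6]21`. As drawn, from left to right, this step is an intramolecular Diels-Alder reaction.

Read the chain from the methoxy end, as you would read any substrate on a sketch. The methoxy group sits on C7, and C7 is double-bonded to C6. From C6 a tether of three methylene groups runs to C4. C4 is double-bonded to C9, and C9 carries the trifluoromethyl group. C9 is joined by a single bond to C8, and C8 is double-bonded to C5, the methylene end of the chain. That makes three carbon-carbon double bonds in all. C4, C9, C8 and C5 make up the diene, and C7 and C6 carry the remaining double bond.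

Now the right-hand side. Two bonds form, C5-C7 and C4-C6. The tether links C4 and C6, the atoms of one new bond, and the methylene end meets the methoxy-bearing carbon in the other. C8-C9 rises to a double bond, while C5-C8, C9-C4 and C7-C6 each drops to a single bond. The product has a six-membered ring fused to a five-membered ring, and both the methoxy group and the trifluoromethyl group sit on the six-membered ring. As drawn, C4, C6 and C7 are stereocentres in the product.

Throughout, the level is B3LYP-D3(BJ)/def2-SVP in the gas phase and the energies are given in electronic energy, unless something else is named; a barrier is counted from the minimum at the reactant end of the path. For the bonds, bond orders are Wiberg bond orders in the IAO basis and charges are IAO charges.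

The atoms to watch are C5 and C7, and C4 and C6. 3% into the stretch of the path in which the bonds change, the electronic energy at B3LYP-D3(BJ)/def2-SVP in the gas phase stands at 11.2 kcal/mol above the minimum at the reactant end of the path; C5-C7 is 2.79 Å long (bond order 0.05), C4-C6 is 2.56 Å long (0.07).

Where does the transition state lie? The transition state comes at 45% of the stretch of the path in which the bonds change. Is that early or late? Judged by how far the bond changes have come, the transition state is early. The path has a single stage.

How high is the climb? The calculation gives a 22.3 kcal/mol barrier in electronic energy above the minimum at the reactant end of the path at B3LYP-D3(BJ)/def2-SVP in the gas phase. Beside that figure stands a 27.8 kcal/mol barrier in electronic energy above the minimum at the reactant end of the path at ωB97M-V/def2-TZVP//B3LYP-D3(BJ)/def2-SVP in the gas phase.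

Look again at C5 and C7, and at C4 and C6. 95% into the stretch of the path in which the bonds change, the electronic energy at B3LYP-D3(BJ)/def2-SVP in the gas phase stands at 14.9 kcal/mol below the minimum at the reactant end of the path; C5-C7 is 1.75 Å long (bond order 0.89), C4-C6 is 1.60 Å long (0.94). At 95% of that stretch the path is not yet at its end: the energy there lies 17.9 kcal/mol above the minimum at the product end of the path. For the whole step the calculation arrives at a reaction energy in electronic energy between the minima at the two ends of the path at B3LYP-D3(BJ)/def2-SVP in the gas phase that comes to -32.8 kcal/mol.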